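Start with what you can read off the drawing. Here is the trifluoromethyl member: `Clc1ccc(/[CH:3]=[S+:1]/[O-:5])cc1.FC(F)(F)[C:2]#[CH:4]>>FC(F)(F)[C:2]1=[CH:4][O:5][S:1][C@@H:3]1c1ccc(Cl)cc1`. And here is the alkyne of the 2-thienyl member: `c1csc([C:2]#[CH:4])c1`. What sits where? In both members C3 carries a para-chlorophenyl ring and a double bond to S1, and S1 carries O5. On the alkyne, C4 carries a hydrogen and C2 carries the group we vary. What is changed, then? One group, trifluoromethyl or 2-thienyl, and it stands directly on an atom of the triple bond. Two bonds form, C3-C2 and O5-C4, and C2 is one of the atoms that takes a new bond. The product as drawn holds a five-membered ring.

What would you expect from these structures alone? Before any numbers, the forecaster reasoned that the filled orbital of the chlorophenyl molecule would meet the empty orbital of the alkyne. It reasoned that anything pulling that empty orbital down should ease the step. The forecaster thought the trifluoromethyl group would do this strongly by induction. The 2-thienyl ring was thought to do it more mildly through conjugation. The forecaster concluded that the trifluoromethyl member would have the lower barrier. It expected a clear gap, with the thienyl conjugation recovering part of the activation.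

Barriers are counted from the separated molecules; unless something else is named they are given in electronic energy, in the gas phase, at ωB97M-V/def2-TZVP//B3LYP-D3(BJ)/def2-SVP. The blind forecast that the trifluoromethyl member would have the lower barrier holds: the barrier in electronic energy above the separated molecules at ωB97M-V/def2-TZVP//B3LYP-D3(BJ)/def2-SVP in the gas phase for the 2-thienyl member, 19.7 kcal/mol, is higher than that for the trifluoromethyl member, 14.4 kcal/mol. As for the size of the gap, the blind forecast of 2.0 kcal/mol for the gap by which the trifluoromethyl member would lie below the other, both barriers taken in electronic energy above the separated molecules at ωB97M-V/def2-TZVP//B3LYP-D3(BJ)/def2-SVP in the gas phase, came out 3.3 kcal/mol too small. In the calculation, the barrier in electronic energy above the separated molecules at ωB97M-V/def2-TZVP//B3LYP-D3(BJ)/def2-SVP in the gas phase of the 2-thienyl member lies 5.3 kcal/mol above that of the trifluoromethyl member.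

Now look at each transition state. The bond orders are of Wiberg's kind, in the IAO basis and the charges are IAO charges, at B3LYP-D3(BJ)/def2-SVP. The group stands on C2. The next bond to ask about is C3-C2. C3-C2 at the transition state of the 2-thienyl member, 2.52 Å, is longer than that bond at the transition state of the trifluoromethyl member, 2.35 Å. And O5-C4, at the other alkyne carbon? O5-C4 at the transition state of the trifluoromethyl member, 2.02 Å, is longer than that bond at the transition state of the 2-thienyl member, 1.90 Å. How evenly do the two bonds change? At the transition state of the trifluoromethyl member, O5-C4 and C3-C2 are about equally far along, and O5-C4 is further along than C3-C2 at the transition state of the 2-thienyl member. Where do these points lie on the path? The transition state is early in both members.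

Then the charges, atom by atom. The charge on C2 at the transition state of the 2-thienyl member, -0.09 e, is more positive than that at the transition state of the trifluoromethyl member, -0.17 e. The charge on O5 at the transition state of the trifluoromethyl member, -0.67 e, is more negative than that at the transition state of the 2-thienyl member, -0.64 e. The charge on C3 at the transition state of the trifluoromethyl member, -0.27 e, and that at the transition state of the 2-thienyl member, -0.29 e, are about the same.

Where does the step end? The reaction energy in electronic energy between the separate, relaxed molecules of the two sides at ωB97M-V/def2-TZVP//B3LYP-D3(BJ)/def2-SVP in the gas phase for the trifluoromethyl member, -59.5 kcal/mol, is lower than that for the 2-thienyl member, -52.5 kcal/mol.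

Does the barrier go along with the C3-C2 distance at the transition state?

In this pair the lower barrier in electronic energy above the separated molecules at ωB97M-V/def2-TZVP//B3LYP-D3(BJ)/def2-SVP in the gas phase goes with the shorter C3-C2 distance at the transition state.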